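`C1CCN([C:6](=[CH2:9])/[CH:8]=[CH:2]\[CH3:7])C1`

Let us start with the bonds. H7-C7 breaks and H7-C9 forms: a hydrogen leaves the methyl carbon C7 and arrives at the methylene carbon C9. We write the reactant as `C1CCN([C:6](=[CH2:9])/[CH:8]=[CH:2]\[CH3:7])C1` and the product as `C1CCN(/[C:6]([CH3:9])=[CH:8]/[CH:2]=[CH2:7])C1`. Between C7 and C9 lies the chain C2, C8, C6, and C6 carries the pyrrolidine nitrogen on both sides of the arrow. The chain has to rearrange while the hydrogen travels. C7-C2 rises to a double bond, C2-C8 drops to a single bond, C8-C6 rises to a double bond, and C6-C9 drops to a single bond. The pyrrolidine ring itself keeps every bond it has.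

The saddle point and the minima on both sides of it were optimised at B3LYP-D3(BJ)/def2-SVP; every other level we look at is a single point on those geometries. Before any energy goes on the board we fix our convention: what follows is electronic energy at B3LYP-D3(BJ)/def2-SVP in the gas phase wherever nothing else is named, with each barrier counted from the reactant at its lowest located minimum.

Now our questions. What does the dispersion term do to the barrier of this hydrogen shift? What does a change of basis set do, and what a change to another level altogether?

We take the dispersion term to begin with: at B3LYP-D3(BJ)/def2-SVP, in electronic energy, the D3(BJ) dispersion term moves the barrier, counted from the reactant at its lowest located minimum, by 0.5 kcal/mol, which counts as about the same.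

Next we keep the dispersion term and exchange the basis set. For the Pople-type basis, in electronic energy in the gas phase, the change from B3LYP-D3(BJ)/def2-SVP to B3LYP-D3(BJ)/6-31G(d)//B3LYP-D3(BJ)/def2-SVP raises the barrier, counted from the reactant at its lowest located minimum, by 1.3 kcal/mol. For the triple-zeta basis, in electronic energy in the gas phase, the change from B3LYP-D3(BJ)/def2-SVP to B3LYP-D3(BJ)/def2-TZVP//B3LYP-D3(BJ)/def2-SVP raises the barrier, counted from the reactant at its lowest located minimum, by 1.7 kcal/mol.

Then we go to the remaining level on our board, where in electronic energy in the gas phase, the change from B3LYP-D3(BJ)/def2-SVP to ωB97M-V/def2-TZVP//B3LYP-D3(BJ)/def2-SVP raises the barrier, counted from the reactant at its lowest located minimum, by 4.8 kcal/mol.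

With the shifts written down, how high is the barrier itself at each of these levels? We write them in a row under the arrow: on the geometries optimised at B3LYP-D3(BJ)/def2-SVP, the saddle point's and those of the minima on both sides, the barrier in electronic energy above the reactant at its lowest located minimum in the gas phase comes to 31.0 kcal/mol at B3LYP-D3(BJ)/def2-SVP, 31.5 kcal/mol at B3LYP/def2-SVP, 32.3 kcal/mol at B3LYP-D3(BJ)/6-31G(d), 32.7 kcal/mol at B3LYP-D3(BJ)/def2-TZVP and 35.8 kcal/mol at ωB97M-V/def2-TZVP.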